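`[Au+:4]<-1(<-[C:2]2N(c3c(cccc3C)C)C=CN2c2c(C)cccc2C)<-[C:3](c2c(CS(=O)(=O)/C=C/c3c(cc(F)c(c3)F)F)ccc(c2[NH2:6])[O:1]C)#[C:5]1C`

The organic partner is an aryl alkyne, held side-on by the gold atom Au4 through C3 and C5, with a methyl group on C5 and the aryl ring on C3.

`[Au+:4]<-1(<-[C:2]2N(c3c(cccc3C)C)C=CN2c2c(C)cccc2C)<-[C:3](c2c(CS(=O)(=O)/C=C/c3c(cc(F)c(c3)F)F)ccc(c2[NH2:6])[O:1]C)#[C:5]1C>>[Au:4](<-[C:2]1N(C=CN1c1c(cccc1C)C)c1c(C)cccc1C)[C:3]1=[C:5]([NH2+:6]c2c1c(ccc2[O:1]C)CS(=O)(=O)/C=C/c1c(F)cc(F)c(F)c1)C`

What happens here is the attack of an ortho heteroatom on an aryl alkyne bound to gold.

On the aryl ring, a carbon beside the ring carbon bearing C3 carries the amine nitrogen N6 with its hydrogen H6, and the next carbon along carries the methoxy oxygen O1. The other carbon beside it carries a methylene group leading to a sulfonyl group, then a vinyl group and a trifluorophenyl ring.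

The source of both energies and geometries is the neural network potential OrbMol v2.

An arrow marks a ligand atom that lends electrons to the metal, and arrows from neighbouring carbons stand together for one side-on hold. At the start Au4 bears a dixylyl imidazolylidene carbene. The complex holds a single positive charge overall, and no counterion was included.

Now read the change across the step. As drawn, C5-N6 forms while Au4-C5 breaks. In the end structure, gold sits on C3 and keeps its carbene, C3-C5 belongs to the ring of an indole frame, and N6 is an ammonium nitrogen carrying H6 and another hydrogen. The methoxy group, the sulfonyl arm and the trifluorophenyl ring stay as drawn.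

The drawing leaves several questions open. How far apart are N6 and C5 at the top of the barrier? How much of the side-on hold survives there? Does the contact between H6 and O1 last? What does the crossing cost, and what does it return?

C5-N6 is 2.26 Å at the top of the barrier and 1.51 Å in the final form. Au4-C5 comes to 2.61 Å at the top of the barrier, against 2.21 Å in the starting form and 3.01 Å in the final form. Au4-C3 stands at 2.10 Å at the top of the barrier, against 2.32 Å in the starting form and 2.05 Å in the final form. C3-C5 goes from 1.23 Å in the starting form to 1.26 Å at the top of the barrier and to 1.34 Å in the final form. The angle Au4-C3-C5 is 69° in the starting form, 99° at the top of the barrier and 124° in the final form. The angle C2-Au4-C3 is 176° at the top of the barrier and 178° in the final form. At the top of the barrier Au4-C2 measures 2.03 Å; it is 2.04 Å in the starting form and 2.04 Å in the final form. The contact H6···O1 passes from 2.2 Å in the starting form to 2.5 Å at the top of the barrier and to 2.8 Å in the final form.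

The energies come last. OrbMol v2 aims to copy ωB97M-V/def2-TZVPD, and a small network trained at this level on similar steps corrected the electronic energies.

Zero-point energy is left out of the electronic energies.

Energies are gas-phase electronic energy, counted from the starting minimum.

This step has a barrier of 11.4 kcal/mol.

A single starting conformer underlies the barrier.

The step ends 11.8 kcal/mol below its start.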